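Let us start with what is drawn in `CCC(=O)/[CH:2]=[CH:6]/[CH2:9][O:7][C:5](OC)=[CH2:3]`. C5 carries a methoxy group and is joined to the methylene end C3 by a double bond and to O7 by a single bond. O7 is tied to the methylene C9, next comes the alkene carbon C6, and then C2, which bears the propanoyl group. Six atoms lie in a row, so a ring of six reacting atoms can close. C3-C2 forms and O7-C9 breaks. C5-O7 rises to a double bond and C9-C6 rises to a double bond, whereas C3-C5 drops to a single bond and C6-C2 drops to a single bond. We arrive at `CCC(=O)[C@@H:2]([CH2:3][C:5](OC)=[O:7])[CH:6]=[CH2:9]`, a methyl ester with a vinyl group on C2. The saddle point is a chair, with the enone s-cis.

How high is the climb? The forecaster reasoned that the methoxy group on C5 makes the vinyl part electron rich and eases the stretching of the carbon-oxygen bond. It mistakenly reasoned that the acyl group on C2 leaves an electron-poor carbon to meet that terminus (the electron-poor end of this alkene is the β carbon C6, not C2), so it expected further acceleration compared with a plain allyl vinyl ether. For the reaction energy, the forecaster argued that a new ester carbonyl and a new carbon-carbon single bond should release energy. It thought that the lost conjugation of ketone and alkene would take some of this back.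

Now we need a convention: barriers are counted from the reactant at its lowest located minimum; unless something else is named they are given in electronic energy, in the gas phase, at ωB97M-V/def2-TZVP//B3LYP-D3(BJ)/def2-SVP. With that fixed, the calculation gives a 25.1 kcal/mol barrier in electronic energy above the reactant at its lowest located minimum at ωB97M-V/def2-TZVP//B3LYP-D3(BJ)/def2-SVP in the gas phase. The blind forecast of 26.5 kcal/mol for the barrier in electronic energy above the reactant at its lowest located minimum at ωB97M-V/def2-TZVP//B3LYP-D3(BJ)/def2-SVP in the gas phase came out 1.4 kcal/mol too high, which counts as a hit. On the energy of the whole step, the blind forecast of -22.0 kcal/mol for the reaction energy in electronic energy between the separate, relaxed molecules of the two sides at ωB97M-V/def2-TZVP//B3LYP-D3(BJ)/def2-SVP in the gas phase came out 14.4 kcal/mol too high.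

That same saddle point carries other numbers, and we walk through the kinds of energy. Zero-point energy is the vibrational energy that a molecule keeps even in its lowest vibrational state. Adding it, we find that going from electronic energy to electronic energy with zero-point energy at B3LYP-D3(BJ)/def2-SVP in the gas phase lowers the barrier, counted from the reactant at its lowest located minimum, by 1.2 kcal/mol. One rung on, going from electronic energy to enthalpy at B3LYP-D3(BJ)/def2-SVP in the gas phase lowers the barrier, counted from the reactant at its lowest located minimum, by 1.5 kcal/mol. In free energy we write a 25.5 kcal/mol barrier in free energy (harmonic, 1 atm) above the reactant at its lowest located minimum at ωB97M-V/def2-TZVP//B3LYP-D3(BJ)/def2-SVP in the gas phase. Treating the low modes after Grimme and moving to the other standard state, we get a 24.7 kcal/mol barrier in free energy (low modes after Grimme, 1 M) above the reactant at its lowest located minimum at ωB97M-V/def2-TZVP//B3LYP-D3(BJ)/def2-SVP in the gas phase.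

Then the starting point of the count. The path itself ends in a minimum of its own on the reactant side, and from there we read a 21.0 kcal/mol barrier in electronic energy above the minimum at the reactant end of the path at ωB97M-V/def2-TZVP//B3LYP-D3(BJ)/def2-SVP in the gas phase.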